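Trace the reaction `[CH2:4]=[NH+:2][CH2-:6].CO[CH:3]=[CH2:8]>>CO[C@H:3]1[CH2:6][NH:2][CH2:4][CH2:8]1` from the reactant end of its path to the product end, and say where the transition state lies and how high the barrier stands.

The reacting atoms form a ring of five atoms: C4, N2, C6, C3 and C8, joined in that sequence and closed by a bond from C8 to C4. Three of them come from `[CH2:4]=[NH+:2][CH2-:6]`, a chain with N2 in the middle, a double bond from N2 to C4 and a single bond from N2 to C6. N2 carries the formal positive charge and C6 the formal negative charge. The other two come from `CO[CH:3]=[CH2:8]`, where C3 and C8 share a double bond, C3 carries the methoxy group and C8 is the methylene end.

Two bonds form, C4-C8 and C6-C3, both between carbon atoms, one at each end of the chain. C4-N2 drops to a single bond, and C8-C3 drops to a single bond. The drawn product `CO[C@H:3]1[CH2:6][NH:2][CH2:4][CH2:8]1` is a ring of five atoms, four carbons and one nitrogen, with the methoxy group still on C3 and with neither formal charge left.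

The step drawn here, read from left to right, is a 1,3-dipolar cycloaddition of an azomethine ylide to an alkene. The transition state of this path is exo, with the methoxy group as the reference group. The path runs in one stage.

Unless something else is named, an energy here is an electronic energy at B3LYP-D3(BJ)/def2-SVP in the gas phase and a barrier is counted from the complex of the two partners. Bond orders are Wiberg bond orders in the IAO basis.

The atoms to watch along the path are the pair C4 and C8 and the pair C6 and C3. Once 26% of the stretch of the path in which the bonds change lies behind, the electronic energy at B3LYP-D3(BJ)/def2-SVP in the gas phase has come to 3.7 kcal/mol above the complex of the two partners; C4-C8 measures 2.46 Å (bond order 0.22), C6-C3 measures 2.58 Å (0.20).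

Where does the transition state lie? The transition state comes at 31% of the stretch of the path in which the bonds change.

How far have the two forming bonds come at that point? The two forming bonds have made 25% of their change in bond order at the transition state, on average: by that measure (under 40% early, over 60% late) it is early; where it lies on the way, in per cent of the stretch, is another measure.

How high does the transition state stand? The calculation gives a barrier of 3.9 kcal/mol at B3LYP-D3(BJ)/def2-SVP in the gas phase, in electronic energy, above the complex of the two partners. Beside it stands a barrier of 5.1 kcal/mol at ωB97M-V/def2-TZVP//B3LYP-D3(BJ)/def2-SVP in the gas phase, in electronic energy, above the complex of the two partners.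

The atoms to read once more are C4, C8, C6 and C3. Once 48% of the stretch of the path in which the bonds change lies behind, the electronic energy at B3LYP-D3(BJ)/def2-SVP in the gas phase has come to 0.6 kcal/mol above the complex of the two partners; C4-C8 measures 2.18 Å (bond order 0.52), C6-C3 measures 2.35 Å (0.44). The path goes on beyond the point at 48% of that stretch: the energy there is still 60.0 kcal/mol above the minimum at the product end of the path. The drawn step has a reaction energy of -59.4 kcal/mol at B3LYP-D3(BJ)/def2-SVP in the gas phase, in electronic energy, between the minima at the two ends of the path. This step's reaction energy is better taken from ωB97M-V/def2-TZVP, which on the same geometries gives -68.0 kcal/mol.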